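`C[C@H:4]1[C:9](=[O:6])[CH2:5][CH:2]=[C:7]1c1ccc(Cl)cc1`

C9, the carbonyl carbon of the five-membered ring in `C[C@H:4]1[C:9](=[O:6])[CH2:5][CH:2]=[C:7]1c1ccc(Cl)cc1`, has two different carbon neighbours. On one side stands C4, which carries a methyl group and a hydrogen; on the other side stands the methylene carbon C5, which carries no substituent beyond its two hydrogens. C4 is joined to C7, and C7 bears the chlorophenyl ring and a double bond to C2, the ring atom that links back to C5. The oxygen O6 is bonded to C9 as a carbonyl oxygen. The step as drawn is `C[C@H:4]1[C:9](=[O:6])[CH2:5][CH:2]=[C:7]1c1ccc(Cl)cc1>>C/[CH:4]=[C:7](\c1ccc(Cl)cc1)[CH:2]=[CH2:5].[C-:9]#[O+:6]`. The step drawn here, read from left to right, is a cheletropic loss of carbon monoxide from a cyclic ketone to a diene. Set side by side, the two structures show that C4-C9 and C5-C9 break, so C9 leaves the ring with O6 as carbon monoxide. C4-C7 and C2-C5 each rise to a double bond, C7-C2 drops to a single bond, and C9-O6 rises to the triple bond of carbon monoxide. Every ring atom takes part in at least one of these changes, whereas the methyl group and the chlorophenyl ring keep their own bonds. The open-chain diene keeps the methyl group on C4 and the chlorophenyl ring on C7, and C5 becomes a methylene end.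

From the structures alone, the forecaster reasoned that two strong carbon-carbon sigma bonds must be weakened before the new pi system pays back, and it thought that this would set the height of the barrier. The forecaster argued that C4-C9 should be weaker than C5-C9 because of the methyl group on C4. It also reasoned that the new double bond between C4 and C7 would be conjugated with the chlorophenyl ring, and that this pi bond would be stabilised early. The forecaster concluded that C4-C9 would change before C5-C9. The forecaster judged the overall change in electronic energy to be close to thermoneutral, and it concluded that the transition state should be central, with both bonds still partly intact. The forecaster assumed that no intermediate would appear between the two ends, and it expected a path in one stage.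

The path is now followed from the reactant end. From here on, energies are given in electronic energy at B3LYP-D3(BJ)/def2-SVP in the gas phase, unless something else is named, and a barrier is counted from the minimum at the reactant end of the path; the bond orders are of Wiberg's kind, in the IAO basis. The quantities to follow on the climb are the lengths and bond orders of C4-C9 and C5-C9, the two bonds that tie C9 into the ring. The first place to stop lies on the rising part of the profile. 27% into the stretch of the path in which the bonds change, the electronic energy at B3LYP-D3(BJ)/def2-SVP in the gas phase stands at 40.5 kcal/mol above the minimum at the reactant end of the path; C4-C9 is 1.84 Å long (bond order 0.73), C5-C9 is 1.84 Å long (0.75).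

Where on this stretch does the transition state lie? The transition state lies at 52% of the stretch of the path in which the bonds change. The climb to it comes out as a barrier in electronic energy above the minimum at the reactant end of the path at B3LYP-D3(BJ)/def2-SVP in the gas phase that comes to 53.6 kcal/mol, standing beside a barrier in electronic energy above the minimum at the reactant end of the path at ωB97M-V/def2-TZVP//B3LYP-D3(BJ)/def2-SVP in the gas phase that comes to 55.6 kcal/mol. For the height of this summit, the blind forecast of 42.0 kcal/mol for the barrier in electronic energy above the minimum at the reactant end of the path at B3LYP-D3(BJ)/def2-SVP in the gas phase lies 11.6 kcal/mol under the calculated value. As to its place on the path, the blind forecast that the transition state would be central holds: judged by how far the bond changes have come, the transition state is central.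

Do the two bonds to C9 go one after the other, or do they go as a pair? C5-C9 is half changed at 46% of the stretch of the path in which the bonds change, and C4-C9 is half changed at 47% of that stretch. The blind forecast that C4-C9 would change before C5-C9 along the path does not hold: along the path C5-C9 and C4-C9 change together. What of the shape of the whole stretch, one stage or more than one? The forecast that the path would run in one stage holds: along the path the bonds change in one stage.

Beyond the transition state, the same two bonds remain the ones to read, now at the close of the stretch in which they change. 98% into the stretch of the path in which the bonds change, the electronic energy at B3LYP-D3(BJ)/def2-SVP in the gas phase stands at 38.5 kcal/mol above the minimum at the reactant end of the path; C4-C9 is 2.60 Å long (bond order 0.06), C5-C9 is 2.71 Å long (0.05). At 98% of that stretch the path is not yet at its end: the energy there lies 8.9 kcal/mol above the minimum at the product end of the path. The step has a 29.6 kcal/mol reaction energy in electronic energy between the minima at the two ends of the path at B3LYP-D3(BJ)/def2-SVP in the gas phase. At this level, the step is more uphill than the nearly thermoneutral change that the forecaster expected.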